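The problem: an open-chain ketone with a carbon-carbon double bond next to its carbonyl group rearranges into a three-membered ring ketone, `C/[CH:8]=[C:9](\C)[C:7](=O)[CH2:1]C>>C[C@H:8]1[C:7](=O)[C@:9]1(C)[CH2:1]C`. How high is the barrier, and is the transition state early, central or late? The convention for the answer: what follows is electronic energy at B3LYP-D3/TZVP in the gas phase wherever nothing else is named, with each barrier counted from the reactant as the data set optimised it on its own. The RGD1 data set reports no path followed from this saddle point at a DFT level; it assigned the saddle point to this reaction with a trained classifier; the energies, at B3LYP-D3/TZVP, are the set's own, and the bond orders and charges are ours, at B3LYP-D3(BJ)/def2-SVP on the set's geometries.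

Which bonds change? In the reactant, the carbonyl carbon C7 carries the methylene carbon C1 of an ethyl group on one side and the alkene carbon C9 on the other. C9 bears a methyl group and is doubly bonded to C8, which bears a methyl group and a hydrogen. In the product, C7, C8 and C9 make up a three-membered ring, and the ethyl group stands on C9. So C1-C7 breaks, C1-C9 forms and C7-C8 forms, while C9-C8 drops to a single bond. The four reacting atoms C1, C7, C8 and C9 form a ring of four at the transition state.

What does the change cost between the two sides? The calculation gives a reaction energy of 27.8 kcal/mol in electronic energy at B3LYP-D3/TZVP in the gas phase (between the molecules of the two sides, each as the data set optimised it on its own).

How high should the barrier stand? The forecaster reasoned that the migrating ethyl group would have to sit in a bridging position with weak bonding to either carbon. It reasoned that the methyl groups on C8 and C9 would help only slightly. The forecaster judged that nothing in the molecule would offer the cation or anion stabilisation that makes an alkyl shift easy. A very large barrier above the energy of the product was therefore expected.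

For this step the calculation gives a barrier of 99.2 kcal/mol in electronic energy at B3LYP-D3/TZVP in the gas phase (above the reactant as the data set optimised it on its own). On the barrier: the blind forecast of 65.0 kcal/mol for the barrier in electronic energy at B3LYP-D3/TZVP in the gas phase (above the reactant as the data set optimised it on its own) was 34.2 kcal/mol too low. For the way back the calculation gives a reverse barrier of 71.4 kcal/mol in electronic energy at B3LYP-D3/TZVP in the gas phase (above the product as the data set optimised it on its own).

What does the saddle point look like? The forecaster argued that the transition state should resemble the product, since the product was expected to lie above the reactant. The forecaster pictured C1-C7 as well stretched, and it thought that C7-C8 would be already largely formed.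

The geometry from the calculation has C1-C9 at 2.26 Å and C7-C8 at 1.67 Å and C1-C7 at 1.84 Å at the transition state. On the ring-closing bond: the forecast of 1.90 Å for C7-C8 was 0.23 Å too long. On the breaking bond: the forecast of 2.10 Å for C1-C7 was 0.26 Å too long.

How far has each bond changed there? A word on the measures: the charges are IAO charges and the bond orders are of Wiberg's kind, in the IAO basis, at B3LYP-D3(BJ)/def2-SVP on the data set's geometries. On the bond that closes the ring: C7-C8 has made 72% of its change in bond order at the transition state. On the two bonds of the migrating carbon: C1-C7 has made 46% of its change in bond order, and C1-C9 has made 31% of its change in bond order. The former double bond shows a bond order of 1.10 for C9-C8. On the two new bonds: at the transition state, C1-C9 is less advanced than C7-C8. On ring closure against the loss of the ethyl group from C7: C7-C8 is further along than C1-C7 at the transition state.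

Where does that place the saddle point? On the average: the three forming and breaking bonds have made 50% of their change in bond order on average at the transition state, and the saddle point is central. By this average, it lies earlier than the product-like transition state that the forecaster expected.

Answer: a barrier of 99.2 kcal/mol in electronic energy at B3LYP-D3/TZVP in the gas phase (above the reactant as the data set optimised it on its own); a central transition state.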